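Which groups sit on or next to the reacting atoms in `FC(F)(F)[C:7]([CH:3]=[CH2:2])=[O:8].CCO[CH:9]=[CH2:4]>>CCO[C@H:9]1[CH2:2][CH:3]=[C:7](C(F)(F)F)[O:8][CH2:4]1`? In the ketone `[CH2:2]=[CH:3][C:7](=[O:8])C(F)(F)F`, C7 carries the trifluoromethyl group and is doubly bonded to O8. C7 is also joined to C3, and C3 is doubly bonded to the methylene end C2. In the enol ether `[CH2:4]=[CH:9]OCC`, C9 carries the ethoxy group through its oxygen and is doubly bonded to the methylene end C4.

What must join to give the product? In `CCO[C@H:9]1[CH2:2][CH:3]=[C:7](C(F)(F)F)[O:8][CH2:4]1`, C2 is bonded to C9 and O8 is bonded to C4, so two bonds form: C2-C9 and O8-C4. The ring as drawn has six atoms: C9, C2, C3, C7, O8 and C4.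

Which way round do the two molecules join? The methylene end C2 meets the ethoxy-bearing carbon C9, and O8 meets the methylene end C4. The ethoxy group stands on C9, whose ring neighbours are C2 and C4. The trifluoromethyl group stands on C7, whose ring neighbours are O8 and C3.

What becomes of the bonds already present? C3-C7 rises to a double bond. C2-C3 drops to a single bond, C7-O8 drops to a single bond, and C9-C4 drops to a single bond. Each of these four bonds stays in place, so as drawn nothing breaks. The hydrogens stay put as well: C2 and C4 keep two each, C3 and C9 keep one each.

What shape does the step pass through? At the saddle point the reacting atoms form a ring of six atoms, and the calculation has this transition state as endo.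

How high does this saddle point lie? Energies are electronic, at B3LYP-D3(BJ)/def2-SVP; the barrier is counted from the complex of the two partners; each number in a solvent rests on single points at the gas-phase geometries and is set against the gas phase; 0.5 kcal/mol or less counts as about the same. The calculation finds a barrier of 25.2 kcal/mol in the gas phase for this step.

In the conductor-like model acetonitrile lowers the barrier by 0.4 kcal/mol and toluene lowers it by 0.2 kcal/mol: both count as about the same as in the gas phase. In SMD acetonitrile lowers the barrier by 0.7 kcal/mol and toluene lowers it by 0.4 kcal/mol: the second counts as about the same as in the gas phase. The conductor-like model and SMD lie within 0.5 kcal/mol of each other in the barrier, for each solvent.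

Charges are IAO charges. The labelled atoms are C2, C3, C4, C7, O8 and C9 as drawn; at them C2-C9 and O8-C4 form, C3-C7 rises to a double bond, and C2-C3, C7-O8 and C9-C4 each drops to a single bond. The labelled atoms bear 0.28 e less charge, whatever its sign, at the transition state than at the reactant end of the path. In every 100 steps computed alike whose labelled atoms bear over 0.10 e less charge, signs aside, at the transition state, acetonitrile in the conductor-like model lowers the barrier in 31, raises it in 33 and leaves it about the same in 36: this step belongs to the 36 with about the same barrier; in SMD acetonitrile lowers this step's barrier.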